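Notes to self on the chlorinated diene plus fluorinated quinone case. What the forecaster could see: the two drawn molecules, the product, the bonds that change, the exo arrangement, and the level and medium asked for. What it could not see: any energy, any length, any bond order. For the names, partner A is `Cl[C:1]1=[CH:9][CH:7]=[CH:6]C1`, which bears C1, C6, C7 and C9, and partner B is `O=C1C=CC(=O)[C:8](F)=[CH:4]1`, which bears C4 and C8. As drawn, the whole step is `Cl[C:1]1=[CH:9][CH:7]=[CH:6]C1.O=C1C=CC(=O)[CH:4]=[C:8]1F>>O=C1C=CC(=O)[C@H:4]2[C@@:1]3(Cl)C[C@H:6]([CH:7]=[CH:9]3)[C@@:8]12F`. C1 carries the chlorine and C8 carries the fluorine. C1-C4 forms and C6-C8 forms, and the product is `O=C1C=CC(=O)[C@@]2(F)[C@@H]1[C@]1(Cl)C=C[C@H]2C1`. At the saddle point the reacting atoms make a ring of six.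

The forecaster reasoned that the quinone would take electron density from the diene. It reasoned that the chloro group on C1 would push the diene's donating ability toward C6. The forecaster thought that the fluoro group would make C8 the more electrophilic end of the quinone double bond. C6-C8 was therefore expected to be the shorter of the two forming bonds at the saddle point, and C1-C4 was expected to stay longer. The difference between the two lengths should stay limited, in the forecaster's view, since each partner carries one halogen on a reacting carbon. For the barrier, the forecaster argued that a diene locked in its ring and a quinone flanked by carbonyl groups should react easily. It thought that the exo path and the two halogens would add something on top of the parent case. With both forming bonds expected to be still long, the forecaster judged that the transition state would be central.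

Now the calculation, geometry to begin with. The optimised saddle point has a single imaginary frequency of 449i cm-1, and along the path the bonds change in one stage. The bond at the chlorine-bearing carbon comes out with a C1-C4 distance of 2.29 Å at the transition state. On that length, the forecast of 2.36 Å for C1-C4 was 0.07 Å too long, which counts as a hit. The bond at the fluorine-bearing carbon shows a C6-C8 distance of 2.10 Å. The forecast of 2.14 Å for C6-C8 was 0.04 Å too long, which counts as a hit. Side by side, C6-C8 at the transition state, 2.10 Å, is shorter than C1-C4, 2.29 Å.

A convention before going on: the bond orders are of Wiberg's kind, in the IAO basis and the charges are IAO charges, at B3LYP-D3(BJ)/def2-SVP. In those terms C1-C4 stands at 36% of its change in bond order at the transition state, and C6-C8 stands at 46% of its change in bond order. For the pair, the two forming bonds have made 41% of their change in bond order on average. Where the saddle point lies along the way: the blind forecast that the transition state would be central holds: the transition state is central.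

Energies come next, and the bookkeeping is this: barriers are counted from the separated molecules; unless something else is named they are given in electronic energy, in the gas phase, at ωB97M-V/def2-TZVP//B3LYP-D3(BJ)/def2-SVP. The path computed for this step runs through the exo saddle point, though the endo one is lower in energy. A decomposition is worth keeping in these notes: the 20.0 kcal/mol of electronic energy to distort partner A, the 14.9 kcal/mol of electronic energy to distort partner B and the electronic interaction energy of -26.6 kcal/mol between them add up to the barrier of 8.3 kcal/mol in electronic energy above the separated molecules at B3LYP-D3(BJ)/def2-SVP in the gas phase. The other side of the reaction is reached with a reaction energy of -26.0 kcal/mol in electronic energy between the separate, relaxed molecules of the two sides at ωB97M-V/def2-TZVP//B3LYP-D3(BJ)/def2-SVP in the gas phase. Finally, the climb itself is a barrier of 14.3 kcal/mol in electronic energy above the separated molecules at ωB97M-V/def2-TZVP//B3LYP-D3(BJ)/def2-SVP in the gas phase. Against that value, the blind forecast of 15.5 kcal/mol for the barrier in electronic energy above the separated molecules at ωB97M-V/def2-TZVP//B3LYP-D3(BJ)/def2-SVP in the gas phase was 1.2 kcal/mol too high, which counts as a hit.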